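`O=[N+]([O-])/[CH:3]=[CH:2]/[CH:9]=[CH2:5].CC(=O)OC[CH:8]=[O:4]`

The ring of atoms in which the bonds change runs through C5, C9, C2, C3, O4 and C8, and the reaction as drawn shows how it closes: `O=[N+]([O-])/[CH:3]=[CH:2]/[CH:9]=[CH2:5].CC(=O)OC[CH:8]=[O:4]>>CC(=O)OC[C@H:8]1[CH2:5][CH:9]=[CH:2][C@H:3]([N+](=O)[O-])[O:4]1`. The step drawn here, read from left to right, is a hetero-Diels-Alder reaction of a diene with a heterodienophile. One partner is a chain of four carbons with a nitro group on C3 at one end and the methylene carbon C5 at the other; its double bonds are C5-C9 and C2-C3. The other partner is an aldehyde whose carbon C8 carries the acetoxymethyl group and whose oxygen is O4. Two bonds form: C5-C8 is one new bond and C3-O4 is the other. C5-C9 drops to a single bond, C2-C3 drops to a single bond and C8-O4 drops to a single bond, while C9-C2 rises to a double bond. The product is a six-membered ring containing O4, with the nitro group on C3 and the acetoxymethyl group on C8. At the saddle point the six reacting atoms form a ring, and the transition state is exo.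

The saddle point and the minima on both sides were optimised at B3LYP-D3(BJ)/def2-SVP, and each further level is a single point on those structures. How high is the barrier, and how far do the numbers differ from level to level? Unless something else is named, an energy here is an electronic energy at B3LYP-D3(BJ)/def2-SVP in the gas phase and a barrier is counted from the separated molecules. The optimised structures give an 18.4 kcal/mol barrier in electronic energy above the separated molecules at B3LYP-D3(BJ)/def2-SVP in the gas phase. The first single point yields a 20.6 kcal/mol barrier in electronic energy above the separated molecules at M06-2X/6-31G(d)//B3LYP-D3(BJ)/def2-SVP in the gas phase. The second, with a different basis set, yields a 25.9 kcal/mol barrier in electronic energy above the separated molecules at M06-2X/def2-TZVP//B3LYP-D3(BJ)/def2-SVP in the gas phase. The third, with a different functional on that basis set, yields a 21.8 kcal/mol barrier in electronic energy above the separated molecules at PBE0-D3(BJ)/def2-TZVP//B3LYP-D3(BJ)/def2-SVP in the gas phase.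

What does the whole step release at each of these levels? The optimised structures give a -32.4 kcal/mol reaction energy in electronic energy between the separate, relaxed molecules of the two sides at B3LYP-D3(BJ)/def2-SVP in the gas phase. The first single point yields a -39.0 kcal/mol reaction energy in electronic energy between the separate, relaxed molecules of the two sides at M06-2X/6-31G(d)//B3LYP-D3(BJ)/def2-SVP in the gas phase. The second yields a -33.2 kcal/mol reaction energy in electronic energy between the separate, relaxed molecules of the two sides at M06-2X/def2-TZVP//B3LYP-D3(BJ)/def2-SVP in the gas phase. The third yields a -34.4 kcal/mol reaction energy in electronic energy between the separate, relaxed molecules of the two sides at PBE0-D3(BJ)/def2-TZVP//B3LYP-D3(BJ)/def2-SVP in the gas phase.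

How far does each single point stand from the level of the geometry? For the first, in electronic energy in the gas phase, the change from B3LYP-D3(BJ)/def2-SVP to M06-2X/6-31G(d)//B3LYP-D3(BJ)/def2-SVP raises the barrier, counted from the separated molecules, by 2.2 kcal/mol. For the second, in electronic energy in the gas phase, the change from B3LYP-D3(BJ)/def2-SVP to M06-2X/def2-TZVP//B3LYP-D3(BJ)/def2-SVP raises the barrier, counted from the separated molecules, by 7.5 kcal/mol. For the third, in electronic energy in the gas phase, the change from B3LYP-D3(BJ)/def2-SVP to PBE0-D3(BJ)/def2-TZVP//B3LYP-D3(BJ)/def2-SVP raises the barrier, counted from the separated molecules, by 3.4 kcal/mol.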